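`COC(=O)[CH:3]=[N+:1]=[N-:2].CC[C:6]#[C:7]C>>CC[C:6]1=[C:7](C)[C@@H:3](C(=O)OC)[N:1]=[N:2]1`

`CC[CH:3]=[N+:1]=[N-:2].CC[C:6]#[C:7]C>>CC[C@H:3]1[N:1]=[N:2][C:6](CC)=[C:7]1C`

The two reactions shown share their class: either one, taken from left to right as drawn, is a 1,3-dipolar cycloaddition of a diazo compound to an alkyne.

One group separates the two reactions: the methoxycarbonyl member has a methoxycarbonyl group on C3 where the ethyl member has an ethyl group. The left-hand side of each holds two molecules. One is a diazo compound, with C3 double-bonded to N1, N1 double-bonded to N2, a formal plus charge on N1 and a formal minus charge on N2. The other is the same alkyne in both members, with C6 triple-bonded to C7, an ethyl group on C6 and a methyl group on C7. The right-hand side of each holds one molecule, a ring of five atoms: C3, N1, N2, C6, C7. It has two bonds that the left-hand side lacks, C3-C7 and N2-C6. No bond is gone outright; the formal charges are gone. C3-N1 drops to a single bond, and C7-C6 is a double bond on the right-hand side. The changed group sits directly on C3, an atom whose bonds change: on the diazo carbon at the left, on the ring carbon between N1 and C7 at the right.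

Only the level changes; the reaction energies stay electronic and in the gas phase; the four numbers rest on the structures optimised at B3LYP-D3(BJ)/def2-SVP; lower means more negative or less positive, and a lower member is named only where the two differ by more than 1.0 kcal/mol; a reaction energy is, for both members, the difference between the separate, relaxed molecules of the two sides, left-hand side subtracted from right-hand side. The reaction energies at B3LYP-D3(BJ)/def2-SVP are -45.6 kcal/mol (the methoxycarbonyl member) and -56.0 kcal/mol (the ethyl member); the two differ by 10.4 kcal/mol, with the ethyl member the lower. At B3LYP-D3(BJ)/def2-TZVP the reaction energy of the methoxycarbonyl member is -40.2 kcal/mol and that of the ethyl member -50.6 kcal/mol; the two differ by 10.4 kcal/mol, with the ethyl member the lower. Subtracting the methoxycarbonyl member's reaction energy from the ethyl member's gives the energy of a formal exchange: the ethyl member's reaction forwards, the methoxycarbonyl member's backwards. Putting B3LYP-D3(BJ)/def2-TZVP in place of B3LYP-D3(BJ)/def2-SVP shifts the methoxycarbonyl member's reaction energy by +5.4 kcal/mol and the ethyl member's by +5.4 kcal/mol: the difference stays at -10.4 kcal/mol, the same to the tenth. From 491 reactions of this class 566 pairs were formed and counted: one reaction energy shifts by 5.3 kcal/mol and a pair's difference by 0.6 kcal/mol (median sizes); in eight pairs out of ten the difference changes by 1.2 kcal/mol at most; a lower member can be named at B3LYP-D3(BJ)/def2-SVP in 448 pairs: at B3LYP-D3(BJ)/def2-TZVP the same member is lower in 390, the other in 3, and the call is too close in 55; the pairs counted for the class include this pair. In the case of one more pair from this class, take the difference at B3LYP-D3(BJ)/def2-TZVP to be its value at B3LYP-D3(BJ)/def2-SVP: within 1.2 kcal/mol of that value eight times out of ten; in 390 of the 448 ranked pairs the lower member stays the same; one reaction energy alone shifts by 5.3 kcal/mol in the median, at least double the 0.6 kcal/mol of a difference; the 1.2 kcal/mol reflects how the differences scatter, not how accurate either level is. The rule holds exactly here: the difference is the same to the tenth at both settings; the ethyl member stays the lower member, at B3LYP-D3(BJ)/def2-SVP and at B3LYP-D3(BJ)/def2-TZVP.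

How often such an estimate holds was counted on some computed cases of the class; for further cases it may hold less often.

The reaction energies are better taken from ωB97M-V/def2-TZVP, which on the same geometries gives -48.5 kcal/mol for the methoxycarbonyl member and -58.9 kcal/mol for the ethyl member.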